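In the five-membered ring of `C[C@@:1]1([CH:2]=O)[CH:4]=[CH:8][CH:3]=[C:9]1C(F)F`, the saturated carbon C1 carries a methyl group and a formyl group whose carbon is C2, while its ring neighbour C9 carries a difluoromethyl group and stands in a double bond to C3. The reaction as drawn is `C[C@@:1]1([CH:2]=O)[CH:4]=[CH:8][CH:3]=[C:9]1C(F)F>>C[C:1]1=[CH:4][CH:8]=[CH:3][C@:9]1(C(F)F)[CH:2]=O`. In the second structure C9 carries both the formyl and the difluoromethyl groups, and C1 keeps the methyl group within the new diene. As drawn, from left to right, this step is a [1,5]-sigmatropic shift of an acyl group around a cyclopentadiene ring.

As drawn, C2-C9 forms and C2-C1 breaks. C1-C4 rises to a double bond and C3-C8 rises to a double bond. C9-C3 drops to a single bond and C8-C4 drops to a single bond.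

From the structures alone the forecaster pictured the formyl carbon passing over the ring edge between C1 and C9 in a bridged arrangement. It reasoned that neither bond change should lead the other, and that the path would have one stage with one saddle. The forecaster judged the formyl group a willing migrator, since its electrophilic carbon should accept density from the ring and lower the barrier. The forecaster thought that the difluoromethyl group on C9 should draw density out of the diene and raise the barrier a little. With the methyl group moved onto a diene carbon, the step should be close to thermoneutral; that balance would leave the transition state central.

The energies along the path share one convention: barriers are counted from the minimum at the reactant end of the path; unless something else is named they are given in electronic energy, in the gas phase, at B3LYP-D3(BJ)/def2-SVP. For the bonds, the charges are IAO charges and the bond orders are of Wiberg's kind, in the IAO basis. The atom to watch is C2, with its partners C9 and C1. 1% into the stretch of the path in which the bonds change, the electronic energy at B3LYP-D3(BJ)/def2-SVP in the gas phase stands at 2.3 kcal/mol above the minimum at the reactant end of the path; C2-C9 is 2.24 Å long (bond order 0.09), C2-C1 is 1.57 Å long (0.85).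

Where does the transition state lie? The transition state lies at 50% of the stretch of the path in which the bonds change. For C2-C9 and C2-C1 at that place on the path, 50% into the stretch of the path in which the bonds change, the electronic energy at B3LYP-D3(BJ)/def2-SVP in the gas phase stands at 12.8 kcal/mol above the minimum at the reactant end of the path; C2-C9 is 1.86 Å long (bond order 0.45), C2-C1 is 1.86 Å long (0.45). The point at 50% of that stretch is not the path's end: its energy stands 14.1 kcal/mol above the minimum at the product end of the path. The calculation gives a reaction energy in electronic energy between the minima at the two ends of the path at B3LYP-D3(BJ)/def2-SVP in the gas phase that comes to -1.3 kcal/mol.

Do the two bonds change together or one after the other? C2-C9 is half changed at 51% of the stretch of the path in which the bonds change, and C2-C1 is half changed at 48% of that stretch. The blind forecast that the two bonds would change together along the path is left without a verdict here. The blind forecast that the transition state would be central holds: judged by how far the bond changes have come at the transition state, 50% on average (under 40% early, over 60% late), the transition state is central; the per cent of the stretch says where it lies on the way, which is another measure. For the shape of the path, the blind forecast that the path would run in one stage holds: the path runs in one stage.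

How high is the barrier? The climb comes out as a 13.8 kcal/mol barrier in electronic energy above the minimum at the reactant end of the path at ωB97M-V/def2-TZVP//B3LYP-D3(BJ)/def2-SVP in the gas phase. The path's own energies give a 12.8 kcal/mol barrier in electronic energy above the minimum at the reactant end of the path at B3LYP-D3(BJ)/def2-SVP in the gas phase. The blind forecast of 18.0 kcal/mol for the barrier in electronic energy above the minimum at the reactant end of the path at B3LYP-D3(BJ)/def2-SVP in the gas phase was 5.2 kcal/mol too high.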